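`CC(C)(c1ccc(F)cc1)[S@H+:5][SiH2-:8]`

A: Around S5 in `CC(C)(c1ccc(F)cc1)[S@H+:5][SiH2-:8]>>CC(C)(c1ccc(F)cc1)[S:5][SiH3:8]` sit three groups: H5, Si8 and a carbon carrying two methyl groups and a fluorophenyl ring, with the fluorine opposite the point of attachment. S5 bears a formal plus charge, Si8 a formal minus, and Si8 has two hydrogens of its own.

B: What must change on the way to the right-hand side?

A: Si8-H5 forms and S5-H5 breaks. Both formal charges are gone in the product, where Si8 carries three hydrogens and S5 none.

A: The step drawn here, read from left to right, is a shift of a hydrogen from sulfur to silicon in the Lewis adduct of a silylene with a single thiol molecule, the second half of the insertion into the S-H bond, computed in the gas phase.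

B: Then what is open? How high is the climb, and from which zero is it counted? Do other levels on the same geometries give another number? What does a continuum solvent do?

A: Start with the convention: the level is ωB97M-V/def2-TZVP//B3LYP-D3(BJ)/def2-SVP in the gas phase, the energies are given in electronic energy and a barrier is counted from the reactant at its lowest located minimum, unless something else is named. The step has a barrier that comes to 20.8 kcal/mol above the reactant at its lowest located minimum, in electronic energy at ωB97M-V/def2-TZVP//B3LYP-D3(BJ)/def2-SVP in the gas phase.

B: Is there a second starting point for the count?

A: The reactant end of the path is one, and the step shows a barrier that comes to 19.9 kcal/mol above the minimum at the reactant end of the path, in electronic energy at ωB97M-V/def2-TZVP//B3LYP-D3(BJ)/def2-SVP in the gas phase.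

B: And the same geometries at other levels?

A: On the geometries optimised at B3LYP-D3(BJ)/def2-SVP, the saddle point's and those of the minima on both sides, the barrier in electronic energy above the reactant at its lowest located minimum in the gas phase comes to 17.8 kcal/mol at B3LYP-D3(BJ)/def2-SVP, 18.8 kcal/mol at M06-2X/6-311+G(d,p), 17.7 kcal/mol at PBE0-D3(BJ)/def2-SVP, 19.2 kcal/mol at ωB97X-D/def2-SVP and 20.8 kcal/mol at ωB97M-V/def2-TZVP.

B: How do two of those stand against the level of the geometries themselves?

A: With B3LYP-D3(BJ)/def2-SVP as the reference, PBE0-D3(BJ)/def2-SVP//B3LYP-D3(BJ)/def2-SVP moves the barrier, counted from the reactant at its lowest located minimum, by no more than 0.1 kcal/mol, in electronic energy in the gas phase: the two values count as about the same. Next, with B3LYP-D3(BJ)/def2-SVP as the reference, ωB97X-D/def2-SVP//B3LYP-D3(BJ)/def2-SVP gives a barrier, counted from the reactant at its lowest located minimum, that is 1.4 kcal/mol higher, in electronic energy in the gas phase.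

B: What happens to the barrier in the first continuum solvent?

A: The barrier, counted from the reactant at its lowest located minimum, rises by 1.9 kcal/mol on the way from the gas phase into a conductor-like polarizable continuum model of toluene, at B3LYP-D3(BJ)/def2-SVP, in electronic energy. With the second model, the barrier, counted from the reactant at its lowest located minimum, rises by 1.4 kcal/mol on the way from the gas phase into the SMD (solvation model based on density) continuum model of toluene, at B3LYP-D3(BJ)/def2-SVP, in electronic energy.

B: And in the other solvent?

A: The barrier, counted from the reactant at its lowest located minimum, rises by 3.6 kcal/mol on the way from the gas phase into a conductor-like polarizable continuum model of acetonitrile, at B3LYP-D3(BJ)/def2-SVP, in electronic energy. With the second model, the barrier, counted from the reactant at its lowest located minimum, rises by 3.2 kcal/mol on the way from the gas phase into the SMD (solvation model based on density) continuum model of acetonitrile, at B3LYP-D3(BJ)/def2-SVP, in electronic energy.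

B: Where does the step lead?

A: The calculation finds a reaction energy that comes to -45.8 kcal/mol between the minima at the two ends of the path, in electronic energy at ωB97M-V/def2-TZVP//B3LYP-D3(BJ)/def2-SVP in the gas phase. The step shows a reaction energy that comes to -43.8 kcal/mol between the minima at the two ends of the path, in electronic energy at B3LYP-D3(BJ)/def2-SVP in the gas phase.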